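`c12ccc(cc1nc(C)s2)OC[C@H](O)[CH2:1][N:4]1[CH2:9][CH2:3][N:6]([CH2:7][C@@H:8]1[CH3:5])[CH2:2]C(Nc1c(C)cccc1C)=O`

Let us draw the rings first: a benzothiazole, its benzene and thiazole rings fused along a shared edge, with a methyl group on the thiazole carbon between nitrogen and sulfur; a piperazine; and a phenyl ring. An ether oxygen on the benzene ring starts a chain that runs through a hydroxyl-bearing carbon to C1, and C1 sits on N4 of the piperazine. Across the ring, N6 carries C2, which leads to an amide whose nitrogen holds the phenyl ring, with methyl groups on both carbons flanking that nitrogen. C8 carries the methyl group C5. `c12ccc(cc1nc(C)s2)OC[C@H](O)[CH2:1][N:4]1[CH2:9][CH2:3][N:6]([CH2:7][C@@H:8]1[CH3:5])[CH2:2]C(Nc1c(C)cccc1C)=O` We follow the moving part around the piperazine, C9-C3-N6-C7-C8-N4, with N4 bonded back to C9. The motion is a piperazine ring moving out of its chair. The chair is the one in which C2 on N6 is equatorial, C5 on C8 is axial and C1 on N4 is equatorial. Energies and geometries are those of the neural network potential OrbMol v2. A chair lies at the start and a twist-boat at the end. Whether this chair is the lower of the two was not computed.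

The forecaster began from the ring itself, saturated and holding a pair of tertiary nitrogens, and reasoned that bonds to nitrogen carry lower torsional costs and that lone pairs eclipse less severely than hydrogens, which made leaving the chair somewhat easier than in the all-carbon case. The forecaster then judged the starting chair not fully relaxed: axial C5 sat over the lone pair on N6 and had a single real syn-axial contact with the axial hydrogen on C9, a strain taken as modest because the axial position kept C5 from crowding equatorial C1 on N4. The twist-boat was thought to relieve much of that contact, with C5 rotating into a flagpole-free, roughly isoclinal position, which brought the end down slightly relative to the parent ring and the transition state a little as well. C1 and C2 were pictured as staying roughly equatorial with their side chains following passively, the amide hydrogen on the arm from C2 keeping its contact with N6 and the hydroxyl on the arm from C1 keeping its contact with N4. The changing lone pair direction on these nitrogens was allowed to weaken either contact, a small cost during the half-chair-like passage that largely offset the relief. The forecaster therefore settled on a barrier a little under the parent figure and a twist-boat a little under the parent end point.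

The measure is gas-phase electronic energy, from the first minimum, if nothing else is said. How far does the ring climb? We read a climb of 12.1 kcal/mol in electronic energy to the saddle point, and beside it a free energy barrier of 12.9 kcal/mol at 298 K (low modes treated after Grimme). The path started from a single starting conformer. The guess of 9.5 kcal/mol for the barrier in electronic energy turned out 2.6 kcal/mol too low. On the board we also write down a barrier of 6.1 kcal/mol in electronic energy for the way back. Where does the step end? The step ends 6.0 kcal/mol above its start in electronic energy, and the free energy of the step at 298 K comes to 5.8 kcal/mol. For end minus start in electronic energy the forecast came to 4.8 kcal/mol, 1.2 kcal/mol too low. The potential approximates ωB97M-V with def2-TZVPD. Turning to the ring's shape, at the transition state the total pucker of the ring comes to 0.57 Å; it is 0.58 Å in the chair and 0.74 Å in the twist-boat. The angle sum at N4 reads 341° in the transition state, against about 340° in the chair and about 340° in the twist-boat. The step stops before the other chair, which was not calculated.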